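The groups on and next to the reacting atoms can be read from the step as drawn, `CN(C)C[C:7](=O)[C:3](C)(N)[CH3:2]>>C[C:3](N)=[CH2:2].CN(C)C[CH:7]=O`. In this step, as in every member of its class, a carbon-hydrogen bond forms, a carbon-carbon bond breaks, a carbon-hydrogen bond breaks and a carbon-carbon single bond becomes a double bond; the members are steps that start from one molecule, all from two public data sets and recomputed here. The sorting looks at the changing bonds and at which of them share an atom, at nothing beyond in the molecule; the members hold up to 10 non-hydrogen atoms.

The reactant, `CN(C)C[C:7](=O)[C:3](C)(N)[CH3:2]`, is a ketone whose carbonyl carbon C7 has two carbon neighbours besides its oxygen. One of them is a methylene group that carries a dimethylamino group, and this nitrogen stands two bonds from C7. The other neighbour is C3, which has four neighbours of its own, none of them a hydrogen: C7, a primary amino group, an unlabelled methyl group and C2. The bond C3-C7 therefore joins a carbonyl carbon to a carbon bearing nitrogen. C2 is also a methyl carbon, and H2 is one of its three hydrogens. The hydrogen H2 passes from C2 to C7 in this one step: C2-H2 breaks and C7-H2 forms. In the same step C3-C7 breaks, and C3-C2 rises to a double bond. At the saddle point the reacting atoms C7, C3, C2 and H2 form a ring of four atoms. One molecule gives two. In the enamine `[CH2:2]=[C:3](C)N`, C2 is now a methylene end, doubly bonded to C3, and C3 bears the amino group and the methyl group on that new double bond. In the aldehyde `CN(C)C[CH:7]=O`, C7 now bears the former H2 beside its oxygen and the methylene group.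

Both barriers are electronic energies in the gas phase, counted from the minimum at the reactant end of the path, on geometries from B3LYP-D3(BJ)/def2-SVP. -0.3 kcal/mol: by so much this step's barrier moves from B3LYP/def2-SVP, 76.5 kcal/mol, to B3LYP-D3(BJ)/def2-SVP, 76.2 kcal/mol. For that change the class's median is -0.2 kcal/mol over 309 steps computed alike; eight of ten lie between -0.6 kcal/mol and +0.3 kcal/mol; this step lies inside that span. In the median the class hardly moves, by -0.2 kcal/mol: what matters is the allowance; the barrier at B3LYP-D3(BJ)/def2-SVP of a next step computed alike is estimated by its barrier at B3LYP/def2-SVP with the class's median added, give or take 0.5 kcal/mol: in the class itself that held for eight of ten or more of the steps. Taken as it is, this step's barrier at B3LYP/def2-SVP misses the one at B3LYP-D3(BJ)/def2-SVP by 0.3 kcal/mol; with the median added it reads 76.3 kcal/mol and misses by 0.1 kcal/mol: within the allowance. This step is one of the 309 steps counted.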